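`O(CC)C([C@H]1[C@@H](C)OC(=N1)c1c(OC[CH:1]=[CH2:3])[c:9]c(Br)cc1)=O`

How high is the barrier when the radical carbon C9 bonds to C1 of the allyl group on the neighbouring oxygen? The reaction as drawn is `O(CC)C([C@H]1[C@@H](C)OC(=N1)c1c(OC[CH:1]=[CH2:3])[c:9]c(Br)cc1)=O>>c1(Br)ccc(C2O[C@H](C)[C@@H](N=2)C(OCC)=O)c2OC[C@H:1]([c:9]12)[CH2:3]`. In kind, the step is a closure of a five-membered ring by an aryl radical on an allyl group.

Read the drawing atom by atom. C9 is the carbon of the benzene ring drawn as the radical centre. One of its neighbours bears the bromine, and the other bears the oxygen that holds the allyl group. From that oxygen a methylene group joins on to C1, and C1 is double-bonded to C3, the terminal carbon. The remaining neighbour of the oxygen-bearing carbon carries a second five-membered ring with nitrogen and oxygen in it, and on that ring sit an ester group and a methyl group.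

One bond forms, C1-C9, and nothing breaks outright. C3-C1 drops to a single bond, and the radical centre in the product is C3.

So two questions come before any energy. How close are C9 and C1 at the transition state? And how much has the allyl double bond stretched there? The optimised structure has C1-C9 at 2.35 Å in the transition state, against C1-C9 measuring 1.52 Å in the path's last minimum. For the allyl double bond, the computation gives a C3-C1 length of 1.32 Å at the reactant end, C3-C1 measuring 1.34 Å in the transition state and C3-C1 measuring 1.48 Å at the path's end.

Now the cost. For the energies, the measure is gas-phase free energy (low modes treated after Grimme, 1 atm and 298 K), from the path's first minimum. Energies and coordinates rest on OrbMol v2, a neural network potential. The radical carbon faces a barrier that comes to 1.7 kcal/mol. And where does the step finish? The ring closure comes with a reaction energy that comes to -35.2 kcal/mol between the two end minima. The barrier rests on one initial conformer. The potential mimics ωB97M-V/def2-TZVPD.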